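`FC(F)(F)[C:5](=[CH:2]/[CH:11]=[CH2:8])/[CH:6]=[CH:3]\[CH3:9]`

The question: starting from `C=C/C=C(\C=C/C)C(F)(F)F`, does the hydrogen H9 shift to C2 or to C8, and how high is the barrier on each path?

The H9-C9 bond has to break on either path, and one new bond to H9 has to form: H9-C2 or H9-C8. The labelled reactant is `C=C/[CH:2]=[C:5](C(F)(F)F)\[CH:6]=[CH:3]/[CH3:9]`. C9 is the methyl carbon, C5 carries the trifluoromethyl group, and C2 is joined to C5 and to the vinyl group that ends in the methylene carbon C8.

The one-five hydrogen shift to E-alkene moves H9 along the five carbons C9, C3, C6, C5, C2 and forms H9-C2. C9-C3 and C6-C5 each rise to a double bond, C3-C6 and C5-C2 each drop to a single bond, and the product is `C=C/C=C(\CC=C)C(F)(F)F`.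

The one-seven hydrogen shift to EZ-alkenes shares the break of H9-C9 and those four changes along the chain. It carries H9 on past C2 and C11 to the methylene end and forms H9-C8. In addition, C2-C11 rises to a double bond and C11-C8 drops to a single bond. Its product, `C=C/C=C(\C=C/C)C(F)(F)F`, is the same structure as the reactant, with C8 now the methyl carbon and C9 the methylene end.

Two things stand open. How far has each path come at its transition state, and how high is each barrier from the shared reactant?

To follow the bonds along each path, note that bond orders are Wiberg bond orders in the IAO basis, at B3LYP-D3(BJ)/def2-SVP. Along the route to C2, H9-C2 has made 46% of its change in bond order at the transition state of the one-five hydrogen shift to E-alkene path. Along the route to C8, H9-C8 has made 47% of its change in bond order at the transition state of the one-seven hydrogen shift to EZ-alkenes path.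

Now for the heights of the two saddle points: unless something else is named, an energy here is an electronic energy at ωB97M-V/def2-TZVP on geometries from B3LYP-D3(BJ)/def2-SVP in the gas phase, and a barrier is counted from the reactant at its lowest located minimum. The route to C2 has a barrier on the one-five hydrogen shift to E-alkene path of 38.6 kcal/mol in electronic energy above the reactant at its lowest located minimum at B3LYP-D3(BJ)/def2-SVP in the gas phase. The step as a whole comes to a reaction energy of 4.0 kcal/mol in electronic energy between the separate, relaxed molecules of the two sides at ωB97M-V/def2-TZVP//B3LYP-D3(BJ)/def2-SVP in the gas phase on the one-five hydrogen shift to E-alkene path. The route to C8 has a barrier on the one-seven hydrogen shift to EZ-alkenes path of 21.1 kcal/mol in electronic energy above the reactant at its lowest located minimum at B3LYP-D3(BJ)/def2-SVP in the gas phase. That step as a whole comes to a reaction energy of 0.0 kcal/mol in electronic energy between the separate, relaxed molecules of the two sides at ωB97M-V/def2-TZVP//B3LYP-D3(BJ)/def2-SVP in the gas phase on the one-seven hydrogen shift to EZ-alkenes path.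

What remains is the gap between the two saddle points: going from the one-seven hydrogen shift to EZ-alkenes path to the one-five hydrogen shift to E-alkene path raises the barrier in electronic energy above the reactant at its lowest located minimum at ωB97M-V/def2-TZVP//B3LYP-D3(BJ)/def2-SVP in the gas phase by 13.6 kcal/mol, from 28.7 kcal/mol to 42.3 kcal/mol. The one-seven hydrogen shift to EZ-alkenes path is favoured over the one-five hydrogen shift to E-alkene path, of the paths computed.

Where do the two transition states differ in how far their bonds have changed? The two paths are about the same in the mean share of their change in bond order that the two forming and breaking bonds have made, the share of its change in bond order that H9-C9 has made and the synchronicity, all at the transition state. Which of the two bonds to H9 has come further on each path? At the transition state of the one-seven hydrogen shift to EZ-alkenes path, H9-C9 and H9-C8 are about equally far along, and H9-C9 and H9-C2 are about equally far along at the transition state of the one-five hydrogen shift to E-alkene path. Does either saddle point lean toward one side of its step? The transition state is central in both paths.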